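`N#CC[CH:5]=[CH2:9].C[C:10](=[O:3])[O:7][OH:8]>>N#CC[C@@H:5]1[CH2:9][O:8]1.C[C:10]([OH:3])=[O:7]` Of the bonds that form or break, has the oxygen-oxygen bond between the acyl-bearing oxygen and the hydroxyl oxygen of the peracid come furthest at the transition state? The alkene is a terminal vinyl group joined through a methylene group to a cyano group; its partner is a peracid with a methyl group on the carbonyl carbon. C9-O8, C5-O8 and H8-O3 form; O8-H8 and O8-O7 break. The products are an epoxide, a ring of three atoms, and a carboxylic acid. In the calculation, where the path begins and where it ends, the molecules lie side by side in one complex.

The Wiberg bond orders (IAO basis, at B3LYP-D3(BJ)/def2-SVP) of the bonds that change, each at the reactant end of the path, at the transition state and at the product end: C9-O8 0.01, 0.34, 0.92; C5-O8 0.00, 0.35, 0.92; H8-O3 0.07, 0.20, 0.75; O8-H8 0.77, 0.66, 0.10; O8-O7 0.97, 0.50, 0.00; O7-C10 1.09, 1.34, 1.74; C9-C5 1.96, 1.50, 1.00; C10-O3 1.75, 1.55, 1.14. O8-O7 is the peroxide bond of the peracid, and O8-H8 is the bond from the outer peroxide oxygen to its hydrogen; at the transition state O8-O7, which breaks, has gone through 49% of its change in bond order, the most among the bonds that form or break, and O8-H8, which breaks, through 17%, the least. A synchronicity of 1 would mean that the bonds that form or break (C9-O8, C5-O8, H8-O3, O8-H8 and O8-O7) have all gone through the same share of their change in bond order at the transition state; it is 0.78, and the bonds that only change their order are not counted in it.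

In e, and once more in the order reactant end of the path, transition state, product end, the named atoms bear these IAO charges, at B3LYP-D3(BJ)/def2-SVP: C9 -0.29, -0.18, -0.07; C5 -0.11, 0.00, 0.10; O8 -0.33, -0.37, -0.39; H8 0.35, 0.34, 0.35; O7 -0.15, -0.35, -0.49; C10 0.52, 0.52, 0.53; O3 -0.45, -0.51, -0.48. O7 is the peroxide oxygen attached to the carbonyl carbon C10, and in the drawn acid it is the carbonyl oxygen; among the named atoms O7 has become more negative by 0.20 e on the way to the transition state, more than any other. C5 and C9 are the two carbons of the vinyl group, C5 bearing the methylene group with its cyano group and C9 being the terminal methylene end; on the way to the transition state C5 and C9 have become more positive by 0.11 e and 0.11 e: the two largest such shifts among the named atoms. Added up over the changing bonds that end at one atom, the Wiberg orders at the reactant end of the path, at the transition state and at the product end come to: O7 (O8-O7 and O7-C10): 2.06, 1.84, 1.74, at the transition state neither lowest nor highest by as much as 0.10; C5 (C5-O8 and C9-C5): 1.96, 1.85, 1.92, at the transition state neither lowest nor highest by as much as 0.10; C9 (C9-O8 and C9-C5): 1.97, 1.84, 1.92, at the transition state neither lowest nor highest by as much as 0.10.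

For the transfer of the oxygen atom O8 to the vinyl group the computed path has a 26.9 kcal/mol barrier in electronic energy above the separated molecules at ωB97M-V/def2-TZVP//B3LYP-D3(BJ)/def2-SVP in the gas phase.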